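`[cH:4]1cn[n:5]([c:7]1-[c:10]1[cH:6]c(cc[c:2]1[O:3]c1c(cc(cc1)S(Nc1ncc(s1)F)(=O)=O)C#N)C(F)(F)F)[CH3:9]`

The part that moves is the bond C7-C10, which joins C10 of a benzene ring to C7 of a five-membered pyrazole ring. The whole molecule is drawn here: `[cH:4]1cn[n:5]([c:7]1-[c:10]1[cH:6]c(cc[c:2]1[O:3]c1c(cc(cc1)S(Nc1ncc(s1)F)(=O)=O)C#N)C(F)(F)F)[CH3:9]`. The motion is a biaryl-type turn through the plane. The benzene ring also carries a trifluoromethyl group on the carbon next to C6, and through O3 it holds a second benzene ring, which bears a nitrile group and a sulfonamide ending in a fluorinated thiazole ring. Of the four atoms beside the axis, C2 bears an ether oxygen, C6 bears a hydrogen, N5 bears a methyl group and C4 bears a hydrogen. A neural network potential named OrbMol v2 provided both energies and geometries. The forecast took the drawing and the motion as its only material.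

The forecaster took the passage with the methyl group on N5 beside H6 as the kinder of the flat routes, for it kept that methyl group away from the ether oxygen. The forecaster judged the press of that methyl group against H6 to be the main clash, about the cost of a single methyl group beside the axis of a biaryl. H4 meeting O3 seemed a milder contact to the forecaster, perhaps softened a little by a weak attraction, though the oxygen lone pairs and the bulky aryl group still repelled. The forecaster reasoned that the five-membered ring splayed its substituents outward and eased both contacts relative to a six-membered partner. Flattening was thought to gain some conjugation, yet the forecaster saw only a modest gain from the electron-poor benzene ring, and part of it already survived in the twisted minimum. The forecaster therefore pictured a strongly twisted start, somewhat beyond a simple biaryl bearing a methyl group, and allowed that the aryloxy group might settle against the pyrazole face and lift the barrier slightly. A moderate barrier was the forecaster's conclusion.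

The potential imitates ωB97M-V in def2-TZVPD. At the saddle point N5 faces C6 and C4 faces C2. The angle between the two ring planes goes from about 55° before the turn to 2° at the transition state and to about 60° after the turn. The torsion N5-C7-C10-C2 measures 180° in the transition structure. On the edge where N5 faces C6, the closest contact at the saddle point is H9···H6 at 2.04 Å. Where C4 passes C2, the nearest approach is H4···O3 at 2.21 Å. Before the turn the angle N5-C7-C10 is 123°, at the transition state 125°, after the turn 123°. C7-C10 moves from 1.47 Å through 1.48 Å in the transition structure to 1.47 Å. The scale is gas-phase electronic energy, from the first minimum. The path crosses a saddle point 6.1 kcal/mol above the start. The path was followed from a single initial conformer. The second minimum sits 1.3 kcal/mol above the first. The same profile holds a barrier of 4.8 kcal/mol for the way back. A second flat form, N5 beside C2, was left out. The guess for the barrier, 6.5 kcal/mol, proved 0.4 kcal/mol too high. The forecast of 58° for the twist at the start was about 3° too wide.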